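Exam question: how high is the barrier of the step `Clc1cc[n:1]cc1.CC[C@@H:8](C)[Cl:6]>>CC[C@H:8](C)[n+:1]1ccc(Cl)cc1.[Cl-:6]`, and what does the word barrier mean for it?

Start with the structures as drawn. C8 carries a methyl group, an ethyl group, a hydrogen and Cl6. N1 is the nitrogen of a pyridine ring, and a chlorine stands on the ring carbon opposite N1. That ring chlorine stays in place on both sides of the arrow. Two bonds change: N1-C8 forms and C8-Cl6 breaks. The ring nitrogen of the product carries a formal positive charge and the departing chlorine leaves as chloride, so two neutral molecules give two ions.

The step drawn here, read from left to right, is a Menshutkin-type alkylation of an azine at nitrogen by an alkyl halide.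

From the structures alone, the forecaster reasoned that the attack would create charge from neutral partners. The forecaster expected the two alkyl groups on C8 to destabilise the transition state. The forecaster reasoned that the ring chlorine would weaken the lone pair on N1 and slow the attack. It expected the same chlorine to make the product less stable. Chloride should be a reasonable but unremarkable leaving group for an uncharged nucleophile. The forecaster thought that forming an ion pair from neutral molecules in this continuum would be close to thermoneutral or slightly endothermic. The forecaster concluded that the step should be uphill and that the attack should be slow.

Numbers now need a convention. Unless something else is named, an energy here is an electronic energy at ωB97M-V/def2-TZVP on geometries from B3LYP-D3(BJ)/ma-def2-SVP (with p functions on hydrogen) in a conductor-like polarizable continuum model of acetonitrile, and a barrier is counted from the separated molecules; the geometries were optimised in that medium too.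

On this footing the calculation arrives at a barrier in electronic energy above the separated molecules at ωB97M-V/def2-TZVP//B3LYP-D3(BJ)/ma-def2-SVP (with p functions on hydrogen) in a conductor-like polarizable continuum model of acetonitrile that comes to 20.6 kcal/mol. On the height of the climb, the blind forecast of 26.0 kcal/mol for the barrier in electronic energy above the separated molecules at ωB97M-V/def2-TZVP//B3LYP-D3(BJ)/ma-def2-SVP (with p functions on hydrogen) in a conductor-like polarizable continuum model of acetonitrile came out 5.4 kcal/mol too high.

All the numbers that follow belong to this one saddle point, and the first question is the kind of energy. Zero-point energy is the vibrational energy that a molecule keeps even at absolute zero. Including it, the step has a barrier in electronic energy with zero-point energy above the separated molecules at ωB97M-V/def2-TZVP//B3LYP-D3(BJ)/ma-def2-SVP (with p functions on hydrogen) in a conductor-like polarizable continuum model of acetonitrile that comes to 20.3 kcal/mol. Enthalpy comes next, with a barrier in enthalpy above the separated molecules at ωB97M-V/def2-TZVP//B3LYP-D3(BJ)/ma-def2-SVP (with p functions on hydrogen) in a conductor-like polarizable continuum model of acetonitrile that comes to 20.9 kcal/mol. The harmonic free energy brings a barrier in free energy (harmonic, 1 atm) above the separated molecules at ωB97M-V/def2-TZVP//B3LYP-D3(BJ)/ma-def2-SVP (with p functions on hydrogen) in a conductor-like polarizable continuum model of acetonitrile that comes to 30.6 kcal/mol. Treating the low modes after Grimme, the calculation reaches a barrier in free energy (low modes after Grimme, 1 atm) above the separated molecules at ωB97M-V/def2-TZVP//B3LYP-D3(BJ)/ma-def2-SVP (with p functions on hydrogen) in a conductor-like polarizable continuum model of acetonitrile that comes to 32.2 kcal/mol.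

The standard state is the next choice. With the harmonic treatment, the change of state gives a barrier in free energy (harmonic, 1 M) above the separated molecules at ωB97M-V/def2-TZVP//B3LYP-D3(BJ)/ma-def2-SVP (with p functions on hydrogen) in a conductor-like polarizable continuum model of acetonitrile that comes to 28.7 kcal/mol. With the low modes after Grimme, the same change gives a barrier in free energy (low modes after Grimme, 1 M) above the separated molecules at ωB97M-V/def2-TZVP//B3LYP-D3(BJ)/ma-def2-SVP (with p functions on hydrogen) in a conductor-like polarizable continuum model of acetonitrile that comes to 30.3 kcal/mol.

The second question is the level of theory, on unchanged geometries. Keeping the structures of the saddle point and of the minima on both sides as B3LYP-D3(BJ)/ma-def2-SVP (with p functions on hydrogen) gave them, the barrier in electronic energy above the separated molecules in a conductor-like polarizable continuum model of acetonitrile is 12.3 kcal/mol at B3LYP-D3(BJ)/ma-def2-SVP (with p functions on hydrogen), 15.7 kcal/mol at B3LYP-D3(BJ)/def2-TZVP, 22.1 kcal/mol at M06-2X/def2-TZVP, 20.0 kcal/mol at PBE0-D3(BJ)/def2-TZVP and 20.6 kcal/mol at ωB97M-V/def2-TZVP.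

Where does the step lead? The path closes with a reaction energy of -12.3 kcal/mol in electronic energy between the minima at the two ends of the path at ωB97M-V/def2-TZVP//B3LYP-D3(BJ)/ma-def2-SVP (with p functions on hydrogen) in a conductor-like polarizable continuum model of acetonitrile. The geometry's own method gives a reaction energy of -19.5 kcal/mol in electronic energy between the minima at the two ends of the path at B3LYP-D3(BJ)/ma-def2-SVP (with p functions on hydrogen) in a conductor-like polarizable continuum model of acetonitrile. The separated species show a reaction energy of -9.5 kcal/mol in electronic energy between the separate, relaxed molecules of the two sides at ωB97M-V/def2-TZVP//B3LYP-D3(BJ)/ma-def2-SVP (with p functions on hydrogen) in a conductor-like polarizable continuum model of acetonitrile. The blind forecast of 4.0 kcal/mol for the reaction energy in electronic energy between the separate, relaxed molecules of the two sides at ωB97M-V/def2-TZVP//B3LYP-D3(BJ)/ma-def2-SVP (with p functions on hydrogen) in a conductor-like polarizable continuum model of acetonitrile came out 13.5 kcal/mol too high.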